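`O=[C:7]=[CH:3][C:5](Cl)=[O:4].C[Si](C)(C)C[C:8](C)=[O:1]`

A chlorine sits on C5 and a single hydrogen on C3, next to the ketene carbon C7, while a methyl group and a trimethylsilylmethyl group sit on the carbonyl carbon C8 in the reaction as drawn: `O=[C:7]=[CH:3][C:5](Cl)=[O:4].C[Si](C)(C)C[C:8](C)=[O:1]>>C[Si](C)(C)C[C@@:8]1(C)[O:4][C:5](Cl)=[CH:3][C:7](=O)[O:1]1`. As drawn, from left to right, this step is a [4+2] cycloaddition of an alpha-oxoketene with a carbonyl compound to a 1,3-dioxin-4-one.

What are the molecules on the two sides? On the left stand two molecules. One is an open chain of three carbons: C7 ends in a ketene oxygen, C3 lies in the middle, and C5 bears the chlorine and the carbonyl oxygen O4. The other is a methyl ketone with the carbonyl oxygen O1 on C8. On the right stands one molecule, a ring of six atoms.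

Which bonds are new? O4-C8 forms, and C7-O1 forms.

Which bonds are gone? Neither molecule loses an atom, and the changes lie in the double bonds. C8-O1 drops to a single bond. O4-C5 drops to a single bond. C3-C7 drops to a single bond. C5-C3 rises to a double bond.

What does each reacting atom carry on the product side? C8 bears four different substituents: O4, O1, the methyl group and the trimethylsilylmethyl group. C5 bears O4 and the chlorine. C7 bears O1 and a carbonyl oxygen outside the ring.

A reaction energy is the difference between the separate, relaxed molecules of the two sides; all energies are electronic energies in the gas phase; the geometries come from B3LYP-D3(BJ)/def2-SVP and stay the same at both levels.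

At M06-2X/def2-TZVP this step's reaction energy is -19.0 kcal/mol; at ωB97M-V/def2-TZVP it is -17.8 kcal/mol: the reaction energy shifts by +1.2 kcal/mol.

For this class (473 counted steps), the median shift is +1.9 kcal/mol, with eight of ten between +1.2 kcal/mol and +2.5 kcal/mol; this step is among those counted and lies at the lower end of that span.

With a further step of this class in hand, add 1.9 kcal/mol to the value at M06-2X/def2-TZVP, and the result estimates its reaction energy at ωB97M-V/def2-TZVP, allowing 0.7 kcal/mol, that span's farthest reach from its median; that margin is on the change of level alone.

On this step: -19.0 kcal/mol plus 1.9 kcal/mol gives -17.1 kcal/mol, against -17.8 kcal/mol at ωB97M-V/def2-TZVP, 0.7 kcal/mol away, inside the margin.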